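The forecaster could see two structures and the list of bonds that change, and it could see no number from the calculation. The step as drawn is `COC(=O)C[N+:5](=[CH2:2])[O-:1].CN(C)C(=O)[C:7]#[CH:4]>>COC(=O)C[N:5]1[CH2:2][CH:4]=[C:7](C(=O)N(C)C)[O:1]1`.

As drawn, from left to right, this step is a 1,3-dipolar cycloaddition of a nitrone to an alkyne. Partner A is `[CH2:2]=[N+:5]([O-:1])CC(=O)OC`, which bears O1, C2 and N5, and partner B is `[CH:4]#[C:7]C(=O)N(C)C`, which bears C4 and C7.

Start with partner A. N5 carries a formal plus charge, with a double bond to C2 and a single bond to O1. O1 carries the formal minus charge. C2 is a bare methylene end, with two hydrogens and no substituent, and N5 also bears a side chain that ends in a methyl ester. In partner B, C4 and C7 share a triple bond. C4 is the terminal carbon with its one hydrogen, and C7 bears the dimethylamide group.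

Two bonds must form, C2-C4 and O1-C7. The product ring holds five atoms: N5, C2, C4, C7 and O1 in turn. In the drawing, C2-N5 drops to a single bond, and C4-C7 goes from a triple bond to a double bond.

The forecaster reasoned that C2 would be open and, mistakenly, that it would be strongly nucleophilic; the nucleophilic end of a nitrone is the oxygen. It reasoned that the amide on C7 would make C4 the electrophilic end of the alkyne. The forecaster expected C2-C4 to lead and O1-C7 to trail, with the leading bond clearly the shorter of the two at the saddle point. It judged that an open dipole and an activated alkyne should give a low barrier. The forecaster reasoned that a strongly exothermic addition should have an early transition state, with both new bonds still long.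

Now to the calculation. The level is ωB97M-V/def2-TZVP//B3LYP-D3(BJ)/def2-SVP in the gas phase, the energies are given in electronic energy and a barrier is counted from the separated molecules, unless something else is named. How high is the climb? The calculation gives a barrier of 5.9 kcal/mol at ωB97M-V/def2-TZVP//B3LYP-D3(BJ)/def2-SVP in the gas phase, in electronic energy, above the separated molecules. The blind forecast of 11.5 kcal/mol for the barrier in electronic energy above the separated molecules at ωB97M-V/def2-TZVP//B3LYP-D3(BJ)/def2-SVP in the gas phase proved 5.6 kcal/mol too high.

What does each molecule pay to reach the shape it has at the top? Partner A needs 12.8 kcal/mol of electronic energy to distort partner A into its transition-state shape at B3LYP-D3(BJ)/def2-SVP in the gas phase. Partner B needs 8.2 kcal/mol of electronic energy to distort partner B into its transition-state shape at B3LYP-D3(BJ)/def2-SVP in the gas phase. For the pair in that shape there is an electronic interaction energy of -22.4 kcal/mol between the two distorted partners at the transition state at B3LYP-D3(BJ)/def2-SVP in the gas phase. The frontier orbitals come next. The gap from the HOMO of partner A to the LUMO of partner B at B3LYP-D3(BJ)/def2-SVP, 5.4 eV, is smaller than the gap from the HOMO of partner B to the LUMO of partner A at B3LYP-D3(BJ)/def2-SVP, 5.9 eV. The step as a whole comes out at a -55.5 kcal/mol reaction energy at ωB97M-V/def2-TZVP//B3LYP-D3(BJ)/def2-SVP in the gas phase, in electronic energy, between the separate, relaxed molecules of the two sides.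

Now the structure at the top of the climb. The reacting atoms there form a ring of five. The motion across this point has a single imaginary frequency of 389i cm-1. On the carbon end, the optimised structure has C2-C4 measuring 2.13 Å at the transition state. The forecast of 2.18 Å for C2-C4 proved 0.05 Å too long, which counts as a hit. On the oxygen end there is O1-C7 measuring 2.27 Å. The forecast of 2.38 Å for O1-C7 proved 0.11 Å too long, which counts as a hit. The closed ring then has C2-C4 measuring 1.51 Å at the product end of the path and O1-C7 measuring 1.38 Å.

How far have the bonds travelled at the top? The charges are IAO charges and the bond orders are of Wiberg's kind, in the IAO basis, at B3LYP-D3(BJ)/def2-SVP. The two new bonds stand at a C2-C4 bond order of 0.37 at the transition state and an O1-C7 bond order of 0.24. The older bonds of the two molecules carry a C2-N5 bond order of 1.38, a C4-C7 bond order of 2.48 and an N5-O1 bond order of 1.26. C2-C4 has made 36% of its change in bond order, and O1-C7 has made 22% of its change in bond order. The two forming bonds have made 29% of their change in bond order on average. The blind forecast that the transition state would be early holds: the saddle point is early.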